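The structure to be treated is `c12n[n:3][c:4]([n:7]2[cH:6]ccn1)-[c:2]1[c:8]([F:1])cc(c[cH:9]1)-c1ccc(N2C(O[C@H](C2)CNC(C)=O)=O)cc1F`. Behind both energies and geometries stands OrbMol v2, a neural network potential. Start at the acetyl group: its amide nitrogen carries a methylene, and that methylene sits on the stereocentre of a five-membered cyclic carbamate. The carbamate nitrogen bears a benzene ring, and on the opposite carbon of that ring stands a second benzene ring, with a fluorine on the carbon beside the link. Opposite this link, the second benzene ring ends at C2. C2 is bonded to C4 of a five-membered ring holding three nitrogens, and that ring is fused through N7 to a six-membered ring holding two nitrogens. The moving part is the bond C4-C2, and the start and finish carry the same drawing. What happens here is a turn around the bond linking two aromatic rings, by way of the flat form. Of the four atoms beside the axis, N7 belongs to a fused ring, N3 is bare, C8 bears a fluorine and C9 bears a hydrogen. The drawing leaves several questions open. Which atoms pair up at the top, how far do the two rings turn, what happens to the axis, which atoms come nearest on each edge, and what does the passage cost? At the top N7 faces C9 and N3 faces C8. A second flat form, N7 beside C8, was left out. The angle between the two ring planes goes from about 55° at the outset to 0° at the top and to about 55° at the finish. The torsion N7-C4-C2-C8 measures 180° at the top. The angle C4-C2-C8 moves from 122° through 121° at the top to 122°. C4-C2 stays at 1.47 Å throughout. The potential mimics ωB97M-V in def2-TZVPD. On the edge where N7 faces C9, the closest contact at the top is H6···H9 at 1.75 Å. On the edge where N3 faces C8, the closest contact at the top is N3···F1 at 2.62 Å. Barriers count from the starting form, in gas-phase electronic energy. The passage requires a barrier of 5.8 kcal/mol. The barrier comes from one initial conformer. End minus start comes to 0.1 kcal/mol, and the two count as level.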